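In `C/[CH:6]=[CH:9]/[CH:3]=[CH:8]/C#N.N#C[C:2]#[CH:4]>>C[C@H:6]1[CH:9]=[CH:3][C@@H:8](C#N)[CH:4]=[C:2]1C#N` two bonds have to be made, C6-C2 and C8-C4, and four further bonds keep their atoms and change in order: C9-C3, C6-C9, C3-C8 and C2-C4. The step drawn here, read from left to right, is a Diels-Alder reaction with an alkyne as the dienophile. No bond breaks outright. The diene `C/[CH:6]=[CH:9]/[CH:3]=[CH:8]/C#N` carries its four reacting carbons in the chain C6, C9, C3, C8, with double bonds at C6-C9 and C3-C8, both drawn trans, and a single bond at C9-C3 between them. C6 bears a methyl group and a hydrogen, C8 a cyano group and a hydrogen; C9 and C3 bear one hydrogen each. The alkyne `[CH:4]#[C:2]C#N` has its triple bond at C2-C4, with a cyano group on C2 and a hydrogen on C4. As drawn, the labels pair the methyl-bearing C6 with the cyano-bearing C2, and the cyano-bearing C8 with the hydrogen-bearing C4. C6-C9 drops to a single bond, C3-C8 drops to a single bond and C9-C3 rises to a double bond, while C2-C4, triple in the alkyne, stands as a double bond in the product. At the saddle point the reacting atoms form a ring of six atoms, C6, C9, C3, C8, C4 and C2. The product `C[C@H:6]1[CH:9]=[CH:3][C@@H:8](C#N)[CH:4]=[C:2]1C#N` is a six-membered carbon ring holding two carbon-carbon double bonds, with both cyano groups retained, and C6 and C8 are now stereocentres, each drawn with a defined configuration. Gas phase, electronic energies, barriers from the separated molecules; the geometries come from B3LYP-D3(BJ)/def2-SVP. 14.1 kcal/mol at B3LYP-D3(BJ)/def2-SVP, 20.3 kcal/mol at ωB97M-V/def2-TZVP: this step's barrier moves by +6.2 kcal/mol between the two. That move has a median of +5.5 kcal/mol in its class (78 steps computed alike) and runs from +3.9 kcal/mol to +7.8 kcal/mol in eight of ten: this step lies inside that span. Add the class's median to a barrier at B3LYP-D3(BJ)/def2-SVP: in eight of ten or more of these steps the sum lay within 2.3 kcal/mol of the barrier at ωB97M-V/def2-TZVP; on a next step of the class allow for as much. This step's own sum, 19.6 kcal/mol, misses its barrier at ωB97M-V/def2-TZVP by 0.7 kcal/mol: within the allowance.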